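`CCO[C:7]1=[C:1](C(=O)OC)[C@H:2]2O[C@@H:9]1[CH:5]=[CH:4]2`

Of the four carbons at the bonds that break, C1 and C7 carry the substituents in `CCO[C:7]1=[C:1](C(=O)OC)[C@@H:2]2[CH:4]=[CH:5][C@H:9]1O2`: a methyl ester group on C1 and an ethoxy group on C7, with a double bond between these two atoms. The other two, C2 and C9, each bear one hydrogen. The step as drawn is `CCO[C:7]1=[C:1](C(=O)OC)[C@H:2]2O[C@@H:9]1[CH:5]=[CH:4]2>>CCO[C:7]#[C:1]C(=O)OC.o1[cH:2][cH:4][cH:5][cH:9]1`. The step drawn here, read from left to right, is a retro-Diels-Alder loss of an alkyne from a 7-oxanorbornadiene to a furan. The reactant is a bicycle with C2 and C9 as its bridgeheads. Three bridges link them: a single oxygen atom, the two-carbon unit of C1 and C7, and the two-carbon unit of C4 and C5, which is drawn with a double bond. C2 is bonded to C1 and C4, and C9 to C7 and C5. The product side holds two separate molecules: the open-chain alkyne `CCO[C:7]#[C:1]C(=O)OC` and the furan `[cH:5]1[cH:4][cH:2]o[cH:9]1`, a five-membered ring of one oxygen atom and the carbons C2, C4, C5 and C9. Two bonds break, C2-C1 and C9-C7, and the bicycle comes apart into these two molecules. C7-C1 becomes a triple bond. C2-C4 rises to a double bond, C5-C9 rises to a double bond, and C4-C5 drops to a single bond. No pair of atoms that is unbonded in the reactant is bonded on the product side. The energies are electronic, in the gas phase; both levels are run on one set of geometries, from B3LYP-D3(BJ)/def2-SVP; a reaction energy is the difference between the separate, relaxed molecules of the two sides. The reaction energy of this step is 17.6 kcal/mol at B3LYP/def2-SVP, 26.9 kcal/mol at B3LYP-D3(BJ)/def2-SVP, a shift of +9.3 kcal/mol. Among the 242 steps counted for this class, the shift has its median at +7.0 kcal/mol; +5.5 kcal/mol to +10.2 kcal/mol holds eight of ten; among those counted, this step lies inside that span. For a further step of this class, the reaction energy at B3LYP-D3(BJ)/def2-SVP is estimated as the one at B3LYP/def2-SVP plus 7.0 kcal/mol, allowing 3.2 kcal/mol (how far the span above reaches from its median); it is the shift's spread that the margin measures: how near either level comes to the true value is another matter. Worked on this step, 17.6 kcal/mol plus 7.0 kcal/mol makes 24.6 kcal/mol; at B3LYP-D3(BJ)/def2-SVP the calculation gives 26.9 kcal/mol, 2.3 kcal/mol away, inside the margin.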